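`c1cc([C@H:5](/C=C\C(C)C)[N:6]2[CH2:8][CH2:4][C@@H:3]([CH2:1][C@@H:2]2[c:9]2ccc(C(F)(F)F)cc2)[CH2:7]C(O)=O)ccc1Cl`

A: The part that moves is the saturated ring C8-C4-C3-C1-C2-N6, with N6 as its sole nitrogen. It sits in this molecule: `c1cc([C@H:5](/C=C\C(C)C)[N:6]2[CH2:8][CH2:4][C@@H:3]([CH2:1][C@@H:2]2[c:9]2ccc(C(F)(F)F)cc2)[CH2:7]C(O)=O)ccc1Cl`

B: N6 carries C5, which bears a chlorophenyl ring and an alkene chain ending in an isopropyl group. C2 carries the trifluoromethylphenyl ring through C9, and C3 carries the acetic acid arm through C7.

A: What does the ring do?

B: The motion is a piperidine ring leaving its chair.

A: Where does it go?

B: A chair lies at the start and a twist-boat at the end.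

A: And the arms at the start?

B: C7 on C3 is equatorial, C9 on C2 is equatorial and C5 on N6 is equatorial in the starting chair.

A: Who supplied the numbers?

B: The source of energies and coordinates is OrbMol v2 (a neural network potential).

A: Now the forecast, made blind from the drawing.

B: The forecaster started from the bare carbocyclic ring and its climb from chair to twist-boat, then let the nitrogen trim both the barrier and the end point a little, as N6 carries a lone pair in place of a hydrogen and torsion about its shorter bonds comes easier. Next the forecaster looked at C9 on C2 and C5 on N6, equatorial and adjacent, and judged that the branched benzylic group sat in a crowded gauche arrangement against the aryl ring. That strain raised the start, and twisting about N6-C2 could open the dihedral angle, so both figures were expected to fall somewhat, with a little flattening at nitrogen in the transition region helping further. The acetic acid arm on C3 seemed remote and cheap, as C3 stayed roughly pseudo-equatorial. Yet C3 and N6 lay across the ring from each other, and in a boat-like form the acid could fold toward the lone pair and form a hydrogen bond, strongly stabilising in the gas phase. The forecaster took this as only partly realised, as the arm had to start equatorial and the end form was a twist and no true flagpole boat. The forecast was a barrier a little below the carbocyclic value and a modestly lowered end point.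

A: What did the model learn from?

B: The potential approximates ωB97M-V with def2-TZVPD.

A: And the ring along the path?

B: The ring's puckering amplitude reads 0.58 Å at the saddle point, against 0.58 Å in the chair and 0.76 Å in the twist-boat. In the chair the angle sum at N6 is about 335°, at the saddle point 348°, in the twist-boat about 345°.

A: Now the energies.

B: Gas-phase electronic energy is meant, counted from the starting minimum. The path climbs over a 10.2 kcal/mol barrier. The path was followed from one starting conformer. For the barrier the guess stood at 9.5 kcal/mol, 0.7 kcal/mol too low.

A: And the end of the path?

B: The end lies 5.3 kcal/mol above the start. For the end minus the start the forecast came to 4.5 kcal/mol, 0.8 kcal/mol too low. The twist-boat then faces a return barrier of 4.9 kcal/mol.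

A: And onward from there?

B: The step ends before the opposite chair, which was not calculated.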